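`CCOC(=O)[C:2]#[C:4][CH2:6][O:3][CH:5]=[CH2:8]`

The atoms at which bonds change here make up a ring of six at the transition state: C2, C4, C6, O3, C5 and C8. The reactant `CCOC(=O)[C:2]#[C:4][CH2:6][O:3][CH:5]=[CH2:8]` already holds five of the six links of that ring. C2 and C4 share a triple bond, C4 carries the methylene carbon C6, C6 is bound to the ether oxygen O3, O3 to the vinyl carbon C5, and C5 is doubly bound to the terminal carbon C8. The ethyl ester group stands on C2 and keeps its place throughout. What is missing is the link between the two ends of the chain.

The product `CCOC(=O)[C:2]([CH2:8][CH:5]=[O:3])=[C:4]=[CH2:6]` shows what the rearrangement must accomplish. C8-C2 forms, and O3-C6 breaks. Around these two events the remaining four bonds shift. C5-O3 rises to a double bond and becomes the aldehyde carbonyl, while C8-C5 drops to a single bond. C6-C4 rises to a double bond, and with the double bond that C4-C2 retains it makes up an allene whose terminal methylene is C6. The drawn structures leave several things open. Does the path pass through an intermediate? Where on the path does the transition state lie? How high is it? And how far have C8-C2 and O3-C6 each come at a given point?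

On the matter of an intermediate, the path runs in one stage. Two conventions are needed for what comes next: the bond orders are of Wiberg's kind, in the IAO basis and the charges are IAO charges, and energies are given in electronic energy at B3LYP-D3(BJ)/def2-SVP in the gas phase, unless something else is named, and a barrier is counted from the minimum at the reactant end of the path.

The two bonds to watch on the reactant side of the summit are the open contact between C8 and C2 and the ether bond from O3 to C6. In the calculation, 24% into the stretch of the path in which the bonds change, the electronic energy at B3LYP-D3(BJ)/def2-SVP in the gas phase stands at 23.4 kcal/mol above the minimum at the reactant end of the path; C8-C2 is 2.31 Å long (bond order 0.17), O3-C6 is 1.50 Å long (0.84).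

The next thing to locate is the summit itself, and the transition state lies at 42% of the stretch of the path in which the bonds change; judged by how far the bond changes have come, the transition state is early. Its height on the computed path is a barrier of 26.8 kcal/mol in electronic energy above the minimum at the reactant end of the path at B3LYP-D3(BJ)/def2-SVP in the gas phase. A single-point energy on the same geometries yields a barrier of 31.4 kcal/mol in electronic energy above the minimum at the reactant end of the path at ωB97M-V/def2-TZVP//B3LYP-D3(BJ)/def2-SVP in the gas phase. This review case offers both values side by side and gives no ground for choosing between them.

How far along is each of the two bonds when its change reaches the midpoint? For the new carbon-carbon bond, C8-C2 is half changed at 46% of the stretch of the path in which the bonds change, and for the ether bond, O3-C6 is half changed at 54% of that stretch.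

Beyond the summit, the same two distances remain the ones to read, now on the product side of the path, where 76% into the stretch of the path in which the bonds change, the electronic energy at B3LYP-D3(BJ)/def2-SVP in the gas phase stands at 6.0 kcal/mol above the minimum at the reactant end of the path; C8-C2 is 1.65 Å long (bond order 0.87), O3-C6 is 2.03 Å long (0.18).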